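Question: in `[H]/[N:5]=[CH:2]/[CH:4]=[C:8](N)N>>N[C:8]1(N)[C@H:4]2[NH:5][C@H:2]21`, which has come furthest at the transition state, the new bond from the diamino-substituted carbon to the imine carbon, or the new bond from the middle carbon to the imine nitrogen?

Answer. The reactant `[H]/[N:5]=[CH:2]/[CH:4]=[C:8](N)N` is an open chain: an imine joined by a single bond to an alkene whose end carbon bears two amino groups. The product `N[C:8]1(N)[C@H:4]2[NH:5][C@H:2]21` is a bicycle of two three-membered rings that share one bond. C8-C2 forms and C4-N5 forms.

Bond by bond, the Wiberg order (IAO basis, at B3LYP-D3(BJ)/def2-SVP) at the reactant end of the path, then at the transition state, then at the product end: C8-C2 0.01, 0.73, 0.92; C4-N5 0.06, 0.64, 0.97; C8-C4 1.55, 1.06, 0.91; C2-N5 1.84, 1.24, 0.97.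

C8-C2 joins the two ends of the carbon chain, and C4-N5 joins the middle carbon to the nitrogen that bears one hydrogen; of the bonds that form or break, C8-C2, which forms, has come furthest at the transition state, 79% of its change in bond order, and C4-N5, which forms, least, 64%.

Over the bonds that form or break (C8-C2 and C4-N5), and not over those that only change their order, the synchronicity at the transition state comes to 0.89; at 1 all of them would have gone through the same share of their change in bond order.

C4-N5 makes up 76% of the stretching of the two forming bonds in the transition state's imaginary mode (581i cm-1): the largest share.

In e, and once more in the order reactant end of the path, transition state, product end, the labelled atoms bear these IAO charges, at B3LYP-D3(BJ)/def2-SVP: C8 0.25, 0.25, 0.25; C4 -0.30, -0.20, -0.11; N5 -0.47, -0.46, -0.43; C2 0.04, -0.01, -0.11.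

C4 is the alkene carbon bearing one hydrogen, placed between the imine carbon and the carbon of the two amino groups; on the way to the transition state C4 has become more positive by 0.10 e: the largest such shift among the labelled atoms.

Reactant end of the path, transition state, product end: in that order, the sum of the Wiberg orders of the changing bonds that end at one atom: C4 (C4-N5 and C8-C4): 1.61, 1.70, 1.88, the transition state's neither the lowest nor the highest of the three by as much as 0.10.

For the closure of both rings through the four reacting atoms C8, C4, N5 and C2, the calculation gives a barrier of 88.2 kcal/mol in electronic energy above the minimum at the reactant end of the path at ωB97M-V/def2-TZVP//B3LYP-D3(BJ)/def2-SVP in the gas phase.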